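Note to self, start with the groups in `C[NH:7][N:1](N)[CH2:5][C:8]#N>>N[N:1]=[CH2:5].C[NH:7][C:8]#N`: N1 carries an amino group, N7 carries a methyl group and one hydrogen, and C5, the methylene carbon next to N1, carries the cyano group through C8. In this step a carbon-nitrogen bond forms, a carbon-carbon bond breaks, a nitrogen-nitrogen bond breaks and a carbon-nitrogen single bond becomes a double bond; the steps of its class, steps that start from one molecule, taken from a public data set and computed anew, all share this pattern of bonds between the same elements. In the steps of one class the same bonds change and the same ones share an atom; the members have at most 9 non-hydrogen atoms.

The reactant is one neutral open-chain molecule with three nitrogens in a row: N1 stands in the middle, between N7 and the amino nitrogen, and its third neighbour is C5. C5 has two hydrogens and links N1 to C8, the carbon of the cyano group. C8 swaps its partner: C5-C8 breaks and N7-C8 forms. N7 gives up N1 in the same step: N1-N7 breaks. C5-N1 rises to a double bond. At the saddle point, N1, N7, C8 and C5 form a ring of four atoms. The step ends in two molecules. In `[CH2:5]=[N:1]N`, N1 now has a double bond to C5 and the amino nitrogen as its other neighbour; in `C[NH:7][C:8]#N`, N7 now bears the cyano group.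

Both barriers count from the minimum at the reactant end of the path, at B3LYP-D3(BJ)/def2-SVP in the gas phase, with geometries and harmonic frequencies of that level; in this class one molecule passes through the saddle point. Vibrations keep half a quantum each even at absolute zero: the zero-point energy; its change on the way to the saddle point goes into the barrier. This step's barrier goes from 58.7 kcal/mol in electronic energy to 56.4 kcal/mol with zero-point energy: by -2.3 kcal/mol. 55 of this class's steps give a median correction of -3.0 kcal/mol; their middle four fifths span -3.9 kcal/mol to -1.9 kcal/mol; the step told here lies inside that range. With only the electronic barrier of a further step in hand: take off 3.0 kcal/mol, keep 1.1 kcal/mol as margin; at least four of five counted steps lay inside. Checked on this step itself: 55.7 kcal/mol from the rule, 56.4 kcal/mol from the calculation, a distance of 0.7 kcal/mol, inside the margin.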